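The ring of atoms in which the bonds change has five members at the transition state, and the reaction that closes it is `CC(=O)[C:3]#[N+:4][O-:9].C1CC1[C:6]#[CH:8]>>CC(=O)[c:3]1[n:4][o:9][cH:8][c:6]1C1CC1`. On the left stands the nitrile oxide `CC(=O)[C:3]#[N+:4][O-:9]`. Its carbon C3 carries an acetyl group and is joined by a triple bond to N4, and N4 is joined to O9. The drawing puts a formal plus charge on N4 and a formal minus charge on O9, so C3, N4 and O9 make a chain of three atoms with C3 and O9 at its two ends. The other partner is the terminal alkyne `[CH:8]#[C:6]C1CC1`. Here C6 carries a cyclopropyl group, C8 carries a hydrogen, and a triple bond joins the two carbons.

Now read the product, `CC(=O)[c:3]1[n:4][o:9][cH:8][c:6]1C1CC1`. C3 is bonded to C6, and O9 is bonded to C8. Two bonds form, C3-C6 and O9-C8, and none breaks. N4 stays bonded to both C3 and O9, and the formal charges drawn on N4 and O9 are gone. The ring of the product has five atoms, in the order C3, N4, O9, C8, C6. The acetyl group and the cyclopropyl group sit on neighbouring ring carbons, C3 and C6, and the hydrogen on C8 stands next to the ring oxygen. Both groups come through as drawn: the carbonyl of the acetyl group and the three-membered ring of the cyclopropyl group are the same on both sides of the arrow. Everything happens in the same step, with no atom lost. What does it cost to bring C3 to C6 and O9 to C8?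

No structure was relaxed in a solvent: each number there rests on single points at the gas-phase geometries and is set against the gas phase; energies are electronic, at B3LYP-D3(BJ)/def2-SVP, the barrier counted from the complex of the two partners; 0.5 kcal/mol or less counts as about the same. The calculation gives this step a barrier of 14.7 kcal/mol in the gas phase. The saddle point in question is the one with C3, N4, O9, C8 and C6 in its ring. The conductor-like model raises the barrier by 1.5 kcal/mol in acetonitrile and raises it by 0.8 kcal/mol in toluene. SMD raises the barrier by 2.0 kcal/mol in acetonitrile and raises it by 1.3 kcal/mol in toluene. Which of the two continuum models is used, the conductor-like one or SMD, moves the barrier by no more than 0.5 kcal/mol for either solvent. The charges are IAO charges. The labelled atoms are C3, N4 and O9 of the nitrile oxide and C6 and C8 of the alkyne, and the bonds that change at them are C3-C6 and O9-C8, which form, and C3-N4, N4-O9 and C6-C8, whose bond orders go down. At the transition state the labelled atoms bear 0.23 e less charge, signs aside, than at the reactant end of the path. In every 100 steps computed alike whose labelled atoms bear over 0.10 e less charge, signs aside, at the transition state, acetonitrile in the conductor-like model lowers the barrier in 31, raises it in 34 and leaves it about the same in 35: this step belongs to the 34 with the higher barrier; in SMD acetonitrile raises this step's barrier.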